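Around the reacting atoms of `C[C:7](=O)[O:2]/[C:9](C)=[CH:1]\[C:6](c1ccoc1)=[O:3]>>C[C:7](=O)[O:3]/[C:6](c1ccoc1)=[CH:1]\[C:9](C)=[O:2]` the drawn structures show three groups: an acetyl group, whose carbonyl carbon C7 is bonded to O2; a methyl group on C9; and, on C6, a furan ring attached through a ring carbon that has no bond to the ring oxygen. As drawn, from left to right, this step is a 1,5-shift of an acyl group between the two oxygens of an enol ester of a 1,3-dicarbonyl compound. In the reactant, O2 links C7 to the vinylic carbon C9, which bears the methyl group and is double-bonded to C1. C1 carries one hydrogen and joins C9 to C6. C6 is a ketone carbon: it bears the furan ring and is double-bonded to O3, and O3 has no other bond. The double bond as drawn places O2 and C6 cis to each other across C1-C9. Each end of the chain C9, C1, C6 therefore carries an oxygen, and C7 is bonded to one of the two. Besides O2, C7 bears its methyl group and its own carbonyl oxygen, and these stay in place throughout. In the step, O3-C7 forms and O2-C7 breaks, so both bonds that form or break end at C7. No carbon-carbon bond forms or breaks. Within the chain, C6-C1 rises to a double bond and C1-C9 drops to a single bond. At the oxygens, C9-O2 rises to a double bond and O3-C6 drops to a single bond. In the product, O3 bears the acetyl group, C6 is a vinylic carbon carrying the furan ring and O3, and C9 is a ketone carbon bearing the methyl group, with O3 and C9 cis across the new double bond. Both barriers count from the reactant at its lowest located minimum, at B3LYP-D3(BJ)/def2-SVP in the gas phase, with geometries and harmonic frequencies of that level; in this class one molecule passes through the saddle point. Vibrations keep half a quantum each even at absolute zero: the zero-point energy; its change on the way to the saddle point goes into the barrier. A correction of -0.6 kcal/mol leads from 12.1 kcal/mol in electronic energy to 11.5 kcal/mol with zero-point energy. Four in five of 213 counted reactions of the class show a correction from -0.9 kcal/mol to -0.3 kcal/mol, median -0.5 kcal/mol. Taking 0.5 kcal/mol off the electronic barrier of each of these reactions gave the one with zero-point energy to within 0.4 kcal/mol in at least four cases in five: the margin to keep. What the median correction gives here, 11.6 kcal/mol, misses the computed 11.5 kcal/mol by 0.1 kcal/mol: inside the margin.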